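`COC(=O)C[C-:8]([CH:6]=[CH2:5])[N+:1](C)=[CH2:3]`

Groups on the reacting atoms, as drawn. C8 carries a methyl ester side chain, joined through one methylene carbon, plus the vinyl group made of C6 and C5, plus N1. N1 carries a methyl group and a double bond to C3, a bare methylene end. The whole reaction: `COC(=O)C[C-:8]([CH:6]=[CH2:5])[N+:1](C)=[CH2:3]>>COC(=O)C[C:8]1=[CH:6][CH2:5][CH2:3][N:1]1C`. As drawn, from left to right, this step is a 1,5-electrocyclisation of a C-vinyl azomethine ylide.

The reactant is open-chain and neutral overall, with the formal negative charge on C8 and the formal positive charge on its neighbour N1. Walking along the reacting chain gives C3, N1, C8, C6, C5: five atoms in a row, with a methylene carbon at each end. C6 carries one hydrogen and C5 carries two. The ester side chain on C8 and the methyl group on N1 are not part of this chain, and each stays on its atom across the arrow.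

One bond forms, C3-C5, between the two ends of the chain. No bond breaks. C8-C6 rises to a double bond. N1-C3 drops to a single bond, and C6-C5 drops to a single bond as well.

The product is a neutral five-membered ring made of N1, C3, C5, C6 and C8, closed by the new bond, with a ring double bond between C8 and C6. C8 now bears the ester side chain and N1 the methyl group, and C3 and C5 are ring methylene carbons.

Gas phase, electronic energies, barriers from the reactant at its lowest located minimum; the geometries come from B3LYP-D3(BJ)/def2-SVP. This step's barrier reads 11.4 kcal/mol at B3LYP-D3(BJ)/def2-SVP and 9.2 kcal/mol at ωB97M-V/def2-TZVP, a move by -2.2 kcal/mol. Among the 93 steps of its class computed alike the median move is -1.6 kcal/mol; between -1.9 kcal/mol and -0.6 kcal/mol lie eight of ten: this step lies under the lower end of that span. What to allow for on a next step of this class computed alike: 1.0 kcal/mol around the barrier at B3LYP-D3(BJ)/def2-SVP with the class's median added, as in eight of ten or more of these steps. For this step too the sum came within the allowance: 9.8 kcal/mol, 0.6 kcal/mol from its barrier at ωB97M-V/def2-TZVP; the allowance is the longer of the span's two sides, so a step beyond the span's nearer end can still lie within the allowance; with nothing added the two barriers lie 2.2 kcal/mol apart; this step is itself among the 93 steps counted.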